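Which bonds have to be made and broken in the step drawn as `O=[c:4]1[o:1][c:9](-c2ccccc2)[n:2][n:3]1-c1cc(F)cc(F)c1>>O=[C:4]=[O:1].Fc1cc(F)cc([N-:3][N+:2]#[C:9]c2ccccc2)c1`?

As drawn, from left to right, this step is a loss of carbon dioxide from a 1,3,4-oxadiazol-2(3H)-one to a nitrile imine.

Start with the bonds. C9-O1 and N3-C4 break, and the drawing shows no new bond between atoms that were apart. Both belong to the one five-membered ring of the reactant `O=[c:4]1[o:1][c:9](-c2ccccc2)[n:2][n:3]1-c1cc(F)cc(F)c1`, which runs C4, O1, C9, N2, N3 and closes back on C4.

Now look at what sits on each of those atoms. C4 is a carbonyl carbon: it carries an oxygen outside the ring by a double bond, and its ring neighbours are O1 and N3. C9 carries a phenyl group, and its ring neighbours are O1 and N2. N3 carries a difluorophenyl group, with the two fluorines meta to N3. N2 has only its two ring neighbours, C9 and N3.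

With those two bonds broken, the ring divides into two molecules. C4 leaves with O1 and the carbonyl oxygen as `O=[C:4]=[O:1]`, and in that molecule C4-O1 rises to a double bond. The other product is the open chain `Fc1cc(F)cc([N-:3][N+:2]#[C:9]c2ccccc2)c1`, in which C9-N2 is drawn as a triple bond. Its formal charges stand on neighbouring atoms, plus on N2 and minus on N3.

Nothing was optimised in a solvent model: the gas-phase geometries are kept, and the energy in such a model is computed on them as they are; the barriers told here are electronic energies, all at B3LYP-D3(BJ)/def2-SVP; each barrier stands above the reactant at its lowest located minimum.

The barrier of this step is 53.0 kcal/mol in the gas phase, 51.7 kcal/mol in a conductor-like polarizable continuum model of toluene: a change of -1.3 kcal/mol.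

With 111 steps of this class counted, the same change of medium shifts the barrier by -2.1 kcal/mol in the median, and by -2.8 kcal/mol to -1.4 kcal/mol in eight of ten; this step belongs to those counted and lies above that span.

With a further step of the class in view, the barrier in the conductor-like model of toluene is estimated as the one in the gas phase less 2.1 kcal/mol; the margin that goes with the estimate is 0.7 kcal/mol (so far does the span reach from its median); the margin is as wide as the shift scatters in the class and says nothing of a model's accuracy.

On the present step 53.0 kcal/mol less 2.1 kcal/mol comes out at 50.9 kcal/mol; in the conductor-like model of toluene the calculation finds 51.7 kcal/mol, and that leaves 0.8 kcal/mol, outside the margin; with nothing taken off the gap would be 1.3 kcal/mol.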